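The bonds to be made and broken can be read off `C1C[C:7]([CH3:9])=[C:5]([CH-:4][N+:3]#[C:2]C2CC2)C1>>C1C[C:7](=[CH2:9])/[C:5](=[CH:4]\[N:3]=[CH:2]\C2CC2)C1`: H9-C9 breaks and H9-C2 forms. As drawn, from left to right, this step is a [1,6] shift of hydrogen from a methyl group, cis to the dipole on the far carbon of the vinyl group, to the nitrile carbon of a C-vinyl nitrile ylide, giving a 2-azatriene. C9 is the methyl carbon on C7, C2 carries the cyclopropyl ring, and H9 travels between these two carbons. The drawing also demands a change along the chain: C9-C7 rises to a double bond, C7-C5 drops to a single bond, C5-C4 rises to a double bond, and N3-C2 drops from a triple to a double bond. The reactant bears a formal positive charge on N3 and a formal negative charge on C4, and the product bears neither. The five-membered carbocycle is present on both sides of the arrow.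

How high is the saddle point of this hydrogen transfer, how far does its height depend on the kind of energy quoted, and from which point is it counted? Unless something else is named, an energy here is an electronic energy at ωB97M-V/def2-TZVP on geometries from B3LYP-D3(BJ)/def2-SVP in the gas phase and a barrier is counted from the reactant at its lowest located minimum. The saddle point presents a barrier of 17.9 kcal/mol in electronic energy above the reactant at its lowest located minimum at ωB97M-V/def2-TZVP//B3LYP-D3(BJ)/def2-SVP in the gas phase. On the first rung beyond this bare value, the calculation has a barrier of 15.7 kcal/mol in electronic energy with zero-point energy above the reactant at its lowest located minimum at ωB97M-V/def2-TZVP//B3LYP-D3(BJ)/def2-SVP in the gas phase. Going from electronic energy to electronic energy with zero-point energy at B3LYP-D3(BJ)/def2-SVP in the gas phase lowers the barrier, counted from the reactant at its lowest located minimum, by 2.2 kcal/mol. Thermal terms come next, and the saddle point shows a barrier of 14.7 kcal/mol in enthalpy above the reactant at its lowest located minimum at ωB97M-V/def2-TZVP//B3LYP-D3(BJ)/def2-SVP in the gas phase. Going from electronic energy to enthalpy at B3LYP-D3(BJ)/def2-SVP in the gas phase lowers the barrier, counted from the reactant at its lowest located minimum, by 3.2 kcal/mol. The next rung is the free energy, where the saddle point carries a barrier of 17.3 kcal/mol in free energy (harmonic, 1 atm) above the reactant at its lowest located minimum at ωB97M-V/def2-TZVP//B3LYP-D3(BJ)/def2-SVP in the gas phase. Going from electronic energy to free energy (harmonic, 1 atm) at B3LYP-D3(BJ)/def2-SVP in the gas phase moves the barrier, counted from the reactant at its lowest located minimum, by 0.6 kcal/mol: the two values count as about the same.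

The treatment of low modes after Grimme places the entropy of each vibration between that of a harmonic oscillator and that of a free rotor, closer to the rotor the softer the vibration, while zero-point energy and enthalpy stay harmonic. This treatment brings a barrier of 16.8 kcal/mol in free energy (low modes after Grimme, 1 atm) above the reactant at its lowest located minimum at ωB97M-V/def2-TZVP//B3LYP-D3(BJ)/def2-SVP in the gas phase. What does the standard state do? The harmonic treatment now gives a barrier of 17.3 kcal/mol in free energy (harmonic, 1 M) above the reactant at its lowest located minimum at ωB97M-V/def2-TZVP//B3LYP-D3(BJ)/def2-SVP in the gas phase, and the treatment of low modes gives a barrier of 16.8 kcal/mol in free energy (low modes after Grimme, 1 M) above the reactant at its lowest located minimum at ωB97M-V/def2-TZVP//B3LYP-D3(BJ)/def2-SVP in the gas phase.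

Where does the count begin? A single molecule reacts here, so separated partners play no part in the zero. The minimum at the reactant end of the path is a starting point of its own, and from it the calculation has a barrier of 15.7 kcal/mol in electronic energy above the minimum at the reactant end of the path at ωB97M-V/def2-TZVP//B3LYP-D3(BJ)/def2-SVP in the gas phase.

Where does the step lead? The path ends at `C=C1CCC/C1=C/N=C/C1CC1`. The step has a reaction energy that comes to -25.9 kcal/mol in electronic energy between the minima at the two ends of the path at ωB97M-V/def2-TZVP//B3LYP-D3(BJ)/def2-SVP in the gas phase. The step shows a reaction energy that comes to -22.2 kcal/mol in electronic energy between the minima at the two ends of the path at B3LYP-D3(BJ)/def2-SVP in the gas phase.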